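Trust nothing yet but the drawing. The reaction as drawn is `C[N:3]1[CH:4]=[C:6](Cc2ccccc2)[C:7](=O)[C:8]1=[O:1]>>C/[N:3]=[CH:4]/[C:6](Cc1ccccc1)=[C:7]=O.[C-:8]#[O+:1]`. The reactant is a five-membered ring with two carbonyl groups side by side. N3 carries a methyl group and is bonded to C4 and C8. C4 carries one hydrogen and is double-bonded to C6, and C6 carries a benzyl group and is bonded to C7. C7 and C8 are the two carbonyl carbons, with O1 on C8. As drawn, C8 is a carbonyl carbon with a nitrogen on one side and another carbonyl carbon on the other.

The step drawn here, read from left to right, is a loss of carbon monoxide from a pyrrole-2,3-dione to an imidoylketene.

Read the two sides against each other, atom by atom. Two bonds break, N3-C8 and C8-C7, and both belong to C8. On the right C8 stands with O1 alone, as carbon monoxide. The ring is gone, and what is left is an open chain that still holds the methyl group on N3 and the benzyl group on C6. N3-C4 rises to a double bond. C6-C4 drops to a single bond. C7-C6 rises to a double bond. C8-O1 rises to a triple bond. C7 keeps its oxygen.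

A drawing gives no energy and no distance, so those must come from the calculation. What follows is electronic energy at B3LYP-D3(BJ)/def2-SVP in the gas phase wherever nothing else is named, with each barrier counted from the minimum at the reactant end of the path. Bond orders are Wiberg bond orders in the IAO basis.

Take C8, the atom with two bonds at stake. Where do N3-C8 and C8-C7 stand on the way up? At 25% of the stretch of the path in which the bonds change the electronic energy at B3LYP-D3(BJ)/def2-SVP in the gas phase is 30.8 kcal/mol above the minimum at the reactant end of the path, with N3-C8 at 1.68 Å (bond order 0.77), C8-C7 at 1.86 Å (0.67).

Where does the transition state lie? The transition state lies at 56% of the stretch of the path in which the bonds change. How high does it stand? Over it the path has a barrier of 46.1 kcal/mol in electronic energy above the minimum at the reactant end of the path at B3LYP-D3(BJ)/def2-SVP in the gas phase. Beside that stands a barrier of 45.1 kcal/mol in electronic energy above the minimum at the reactant end of the path at ωB97M-V/def2-TZVP//B3LYP-D3(BJ)/def2-SVP in the gas phase. How far have the bond changes come at the transition state? Judged by how far the bond changes have come at the transition state, 72% on average (under 40% early, over 60% late), the transition state is late; the per cent of the stretch says where it lies on the way, which is another measure. The path runs in one stage.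

Now look at C8 on the other side of the transition state. What holds C8 to N3 and to C7 there? At 98% of the stretch of the path in which the bonds change the electronic energy at B3LYP-D3(BJ)/def2-SVP in the gas phase is 42.1 kcal/mol above the minimum at the reactant end of the path, with N3-C8 at 2.55 Å (bond order 0.10), C8-C7 at 2.76 Å (0.04). At 98% of that stretch the path is not yet at its end: the energy there lies 5.1 kcal/mol above the minimum at the product end of the path. The whole step has a reaction energy of 37.0 kcal/mol in electronic energy between the minima at the two ends of the path at B3LYP-D3(BJ)/def2-SVP in the gas phase. This step's reaction energy is better taken from ωB97M-V/def2-TZVP, which on the same geometries gives +28.9 kcal/mol.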